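`COc1c(Br)cc([CH:6]=[O:4])c(OCc2ccccc2)c1Br.[FeH2:9]<-1<-2(<-[NH:1](CC[P:3]1(C(C)C)C(C)C)CC[P:7]2(C(C)C)C(C)C)<-[C-]#[O+]`

The organic partner is an aromatic aldehyde with C6 as its carbonyl carbon and O4 as its carbonyl oxygen. On the benzene ring, a benzyloxy group occupies the carbon next to the one holding C6, and a methoxy group stands between two bromine atoms. It meets an iron pincer hydride complex in this step: `COc1c(Br)cc([CH:6]=[O:4])c(OCc2ccccc2)c1Br.[FeH2:9]<-1<-2(<-[NH:1](CC[P:3]1(C(C)C)C(C)C)CC[P:7]2(C(C)C)C(C)C)<-[C-]#[O+]>>COc1c(Br)cc([CH2:6][O-:4])c(OCc2ccccc2)c1Br.[FeH+:9]<-1<-2(<-[NH:1](CC[P:7]1(C(C)C)C(C)C)CC[P:3]2(C(C)C)C(C)C)<-[C-]#[O+]`. At the start the two drawn molecules form one complex. At the start Fe9 bears carbon monoxide and an amine pincer with two diisopropylphosphino arms. Two-carbon chains join N1 to P3 and to P7, forming five-membered rings through Fe9. The metal also carries the hydrides H9a and H9b, and N1 carries H1. The step is the shift of a hydride from a pincer complex of iron to a carbonyl group, as far as the ion pair. In the drawing C6-H9a forms while Fe9-H9a breaks. In the product form, O4 is the oxygen of an alkoxide, and the iron complex is a cation. The drawing omits it, but at the end H9a is still held by Fe9 as well. H1 stays on N1, and at the end it holds O4 in an ion pair, and its own move was not followed. OrbMol v2 (a neural network potential) gave both energies and geometries. All three points were computed with paired spins, as a singlet.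

The forecaster saw the drawing, the kind of step, the method and a note on the starting form, but no number. The forecaster read the iron centre as a strong hydride donor, with H9b on the same metal, the phosphorus arms and the amine pushing in electron density, and the single carbon monoxide acting as only a mild brake. It took the aldehyde for a good acceptor, as the bromines and the ring drew density from C6, though the methoxy and the benzyloxy groups gave a little back and added some crowding. The forecaster judged H1 the decisive feature, reasoning that it held O4 from the starting complex onward and tightened its grip as negative charge built up, allowing transfer outside the coordination sphere with no prior attachment of the aldehyde to the metal. It reasoned that separating charge in the gas phase was costly, but that the pair stayed in contact, with the alkoxide clamped by H1 and near the cationic iron, while H9b supported the cation as a strong donor. The forecaster therefore judged the step nearly balanced and slightly uphill, as a carbon-oxygen pi bond and an iron-hydride bond gave way to a carbon-hydrogen bond plus an ion pair. It set the barrier low, as the start already held the gain from the contact between H1 and O4, and it placed the saddle somewhat early, with Fe9-H9a stretched only moderately and C6-H9a still long.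

The calculation places H9a between C6 and Fe9. C6-H9a is 1.65 Å in the transition structure, and Fe9-H9a comes to 1.64 Å at the saddle point. For C6-H9a in the transition state the guess, 1.65 Å, equals what was computed, and the guess for Fe9-H9a at the saddle, 1.65 Å, turned out 0.01 Å too long. At the transition state O4···H1 measures 1.82 Å, and N1-H1 comes to 1.03 Å in the transition structure. O4-C6 is 1.24 Å in the transition state, and at the transition state Fe9-H9b is 1.55 Å. Around the metal, the pincer lengths read as follows. Fe9-N1 is 2.07 Å in the transition state. At the transition state Fe9-P7 is 2.20 Å, and at the transition state Fe9-P3 measures 2.21 Å. Bond lengths at the start and the end are left out, as too few were checked.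

OrbMol v2 imitates ωB97M-V/def2-TZVPD, and a small network taught at this level on similar steps corrected its electronic energies. Zero-point energy is missing from the electronic energies, while a hydrogen moves in this step. Counting starts at the first minimum, with gas-phase electronic energy. The profile opens with a climb of 1.9 kcal/mol to the saddle point. The barrier is counted from one arrangement and conformer of the partners, and a lower one may exist. The guess of 9.0 kcal/mol for the barrier ended up 7.1 kcal/mol too high. Counted from the start, the final form is 3.8 kcal/mol lower. For end minus start the forecast stood at 2.0 kcal/mol, 5.8 kcal/mol too high. The profile also holds a barrier that comes to 5.7 kcal/mol for the way back. One barrier of the step, forward or back, is near the method's error.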